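`CC(=O)c1ccc(-c2ccc[c:4]([N:6]=[N+:8]=[N-:1])[n:7]2)cc1>>CC(=O)c1ccc(-c2ccc[c:4]3[n:6][n:8][n:1][n:7]23)cc1`

`c1cc(-c2ccoc2)[n:7][c:4]([N:6]=[N+:8]=[N-:1])c1>>c1cc(-c2ccoc2)[n:7]2[n:1][n:8][n:6][c:4]2c1`

As drawn, from left to right, either reaction is an azide-tetrazole ring closure.

The 4-acetylphenyl member bears a 4-acetylphenyl group at the spot where the 3-furyl member bears a 3-furyl group, and that is the single change between the two structures. Each starting molecule is a pyridine with two substituents, one on each of the two ring carbons bonded to the ring nitrogen N7. On one side, C4 carries the azide, a chain of three nitrogens: N6 is bonded to C4, N8 stands in the middle with a formal plus charge, and N1 is the end atom with a formal minus charge. On the other side of N7, the changed group sits on an unlabelled ring carbon. That carbon is bonded to N7, an atom that gains a bond, which places the group next to a reacting atom and on none itself. In the 4-acetylphenyl member the group is a benzene ring with an acetyl group opposite the point of attachment. In the 3-furyl member it is a furan ring, attached through a carbon one atom removed from the ring oxygen. In both reactions one bond forms, N7-N1, and none breaks as drawn. C4-N6 gains double-bond character. C4, N6, N8, N1 and N7 then make up the new ring. Each product carries no formal charges and has a six-membered ring fused to a tetrazole ring of one carbon and four nitrogens.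

No structure is optimised anew for the other kind of energy: geometries and harmonic frequencies are those of B3LYP-D3(BJ)/def2-SVP; the numbers compared are barriers at B3LYP-D3(BJ)/def2-SVP in the gas phase; two barriers that lie 1.0 kcal/mol or less apart count as too close to call; a barrier means, for both members, the height above the reactant at its lowest located minimum; the free energies are for 298.15 K, each molecule taken as an ideal gas at 1 atm. The 4-acetylphenyl member comes to a barrier of 20.9 kcal/mol in electronic energy, the 3-furyl member to one of 19.6 kcal/mol: the 3-furyl member has the lower barrier, by 1.3 kcal/mol. In free energy one finds a barrier of 21.9 kcal/mol for the 4-acetylphenyl member and of 20.1 kcal/mol for the 3-furyl member; the 3-furyl member's is the lower by 1.8 kcal/mol. From electronic energy to free energy the 4-acetylphenyl member's barrier moves by +1.0 kcal/mol and the 3-furyl member's by +0.5 kcal/mol; the gap, the 3-furyl member's barrier less the 4-acetylphenyl member's, goes from -1.3 kcal/mol to -1.8 kcal/mol: a move of 0.5 kcal/mol. With 424 pairs of 368 reactions of this class counted, by size, the median move is 0.3 kcal/mol for a barrier and 0.1 kcal/mol for a gap, and eight gaps of ten move by 0.3 kcal/mol or less; among the 82 pairs with a called gap in electronic energy the order is the same in free energy for 79, the other way round for none and too close to call for 3; the count takes in this pair too. For a further pair of this class, take the gap in electronic energy as the estimate of the gap in free energy, usually to within 0.3 kcal/mol; a single barrier is another matter: its median move, 0.3 kcal/mol, is at least twice the gap's, 0.1 kcal/mol; these numbers leave aside how near the harmonic treatment comes to the truth. Worked on this pair: a move of 0.5 kcal/mol, beyond the allowance of 0.3 kcal/mol; and the order stands: the lower barrier is the 3-furyl member's in electronic energy and in free energy.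

How often such an estimate holds was counted on some computed cases of the class; for further cases it may hold less often.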